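How high is the barrier to the one new bond in this step? The step is drawn as `O=C1S/C(=C\c2cc(N)c([c:1]c2)OC[CH:3]=[CH2:4])C(=O)N1CC(CC)CC>>C(/c1cc(c2OC[C@H:3]([c:1]2c1)[CH2:4])N)=C1/SC(=O)N(CC(CC)CC)C1=O`. In kind, the step is a five-membered ring closure by an aryl radical on an allyl group. In the reactant, C1 is the ring carbon that carries the unpaired electron, and its neighbour in the ring bears the oxygen of the allyl group. That oxygen is linked through a methylene group to C3, and C3 is double-bonded to the terminal carbon C4. An amino group stands on the ring carbon on the other side of the oxygen-bearing carbon. Comparing the two drawings, C3-C1 forms and no bond breaks. C4-C3 becomes a single bond, and in the product the unpaired electron sits on C4, a methylene end. Two questions about geometry are open. How close must C1 and C3 come at the transition state, and how much of the change in C4-C3 shows there? The transition state shows a C3-C1 length of 2.32 Å at the saddle point and a C4-C3 distance of 1.34 Å at the transition state. For comparison, the double bond of the allyl group has C4-C3 at 1.32 Å at the reactant end, and the single bond it becomes has C4-C3 at 1.48 Å at the path's end. The new ring shows C3-C1 measuring 1.52 Å at the product end. For the energies, barriers start from the path's first minimum, as gas-phase free energy (298 K, 1 atm, Grimme's treatment of low modes). The origin of both geometries and energies is the neural network potential OrbMol v2. How high, then, is the climb? The computation finds a 2.8 kcal/mol barrier. And where does the step come out? It carries a -33.1 kcal/mol reaction energy, between the minima at either end. The path started from one starting conformer. The potential imitates ωB97M-V with def2-TZVPD.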